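I write the step down: `Br[c:3]1[cH:1][cH:2]o[cH:9]1.O=C1C=C(Br)C(=O)[CH:5]=[CH:4]1>>O=C1C=C(Br)C(=O)[C@@H:5]2[C@@H:2]3O[C@@H:9]([C:3](Br)=[CH:1]3)[C@H:4]12`. Two bonds have to be made: C2-C5 forms and C9-C4 forms. No bond breaks. C2 and C9 are the two ring carbons that flank the oxygen of `Br[c:3]1[cH:1][cH:2]o[cH:9]1`, and C3 carries the bromine. C4 and C5 are the carbons of the ring double bond in `O=C1[CH:4]=[CH:5]C(=O)C(Br)=C1` that carries no bromine. C5-C4 drops to a single bond. C2-C1 drops to a single bond, and C3-C9 drops to a single bond. C1-C3 rises to a double bond. C2, C1, C3, C9, C4 and C5 make up the ring of six atoms at the transition state, which is exo.

As drawn, from left to right, this step is a Diels-Alder reaction.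

Now my questions. How high is the barrier of this one saddle point? From which starting point do I count it? How far does the number move when I keep the structures and change the method? What does a continuum medium do to it?

I need a convention for the energies, and I fix it now: unless the sentence names something else, read every energy as electronic energy at ωB97M-V/def2-TZVP on geometries from B3LYP-D3(BJ)/def2-SVP in the gas phase and every barrier as measured from the separated molecules. The calculation gives a barrier of 14.2 kcal/mol above the separated molecules, in electronic energy at ωB97M-V/def2-TZVP//B3LYP-D3(BJ)/def2-SVP in the gas phase for this saddle point.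

That is one starting point. The two partners also meet in a complex, and this minimum at the reactant end of the path is a starting point of its own. The same saddle point carries a barrier of 20.9 kcal/mol above the complex of the two partners, in electronic energy at ωB97M-V/def2-TZVP//B3LYP-D3(BJ)/def2-SVP in the gas phase. I keep both numbers, each with its own zero. How far apart do the two starting points lie? Counted from the complex of the two partners the barrier in electronic energy at B3LYP-D3(BJ)/def2-SVP in the gas phase is 9.1 kcal/mol higher than counted from the separated molecules. One caution: in a basis of this size each partner borrows the other's basis functions once the two are close, which lowers the complex and the transition state by a few kcal/mol against the separated molecules (basis-set superposition).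

Now I hold the geometries still and change the method. One set of structures, the saddle point and the minima on both sides as optimised at B3LYP-D3(BJ)/def2-SVP, gives a barrier in electronic energy above the separated molecules in the gas phase of 11.2 kcal/mol at B3LYP-D3(BJ)/def2-SVP, 20.7 kcal/mol at B3LYP/6-31G(d), 14.9 kcal/mol at M06-2X/def2-TZVP, 9.6 kcal/mol at PBE0-D3(BJ)/def2-TZVP and 14.2 kcal/mol at ωB97M-V/def2-TZVP. I take the shifts one at a time. Set against B3LYP-D3(BJ)/def2-SVP, B3LYP/6-31G(d)//B3LYP-D3(BJ)/def2-SVP raises the barrier, counted from the separated molecules, by 9.5 kcal/mol; both barriers are in electronic energy in the gas phase. Next, set against B3LYP-D3(BJ)/def2-SVP, M06-2X/def2-TZVP//B3LYP-D3(BJ)/def2-SVP raises the barrier, counted from the separated molecules, by 3.7 kcal/mol; both barriers are in electronic energy in the gas phase. Last, set against B3LYP-D3(BJ)/def2-SVP, PBE0-D3(BJ)/def2-TZVP//B3LYP-D3(BJ)/def2-SVP lowers the barrier, counted from the separated molecules, by 1.6 kcal/mol; both barriers are in electronic energy in the gas phase.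

The continuum media remain. I begin with one solvent under one model. The barrier, counted from the separated molecules, moves by 0.7 kcal/mol on the way from the gas phase into a conductor-like polarizable continuum model of acetonitrile, at B3LYP-D3(BJ)/def2-SVP, in electronic energy: the two values count as about the same. I stay with that solvent and change the model. The barrier, counted from the separated molecules, moves by 0.4 kcal/mol on the way from the gas phase into the SMD (solvation model based on density) continuum model of acetonitrile, at B3LYP-D3(BJ)/def2-SVP, in electronic energy: the two values count as about the same. Then I change the solvent. The barrier, counted from the separated molecules, moves by 0.4 kcal/mol on the way from the gas phase into a conductor-like polarizable continuum model of toluene, at B3LYP-D3(BJ)/def2-SVP, in electronic energy: the two values count as about the same. One more model of it remains. The barrier, counted from the separated molecules, moves by 0.3 kcal/mol on the way from the gas phase into the SMD (solvation model based on density) continuum model of toluene, at B3LYP-D3(BJ)/def2-SVP, in electronic energy: the two values count as about the same.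

Where does the step lead? It ends in `O=C1C=C(Br)C(=O)[C@H]2[C@@H]1[C@H]1O[C@@H]2C=C1Br`. The path shows a -0.1 kcal/mol reaction energy between the minima at the two ends of the path, in electronic energy at B3LYP-D3(BJ)/def2-SVP in the gas phase. The same path has a -7.6 kcal/mol reaction energy between the minima at the two ends of the path, in electronic energy at ωB97M-V/def2-TZVP//B3LYP-D3(BJ)/def2-SVP in the gas phase.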